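What sits on the reacting atoms? In `CCC[C:2]#[N+:6][S-:1]` a chain of three carbons hangs on C2, and C2 is joined by a triple bond to N6, which carries the positive formal charge; S1 at the far end carries the negative one. In `CO[CH:7]=[CH2:8]` the two alkene carbons differ: C7 bears a methoxy group and one hydrogen, while C8 is a methylene end.

Which bonds can form? The three atoms of one partner and the two of the other can close a five-membered ring in two ways, and the two ways differ only in which alkene carbon meets which end. On the path named substituted carbon at carbon, C2-C7 and S1-C8 form: `CCC[C:2]#[N+:6][S-:1].CO[CH:7]=[CH2:8]>>CCC[C:2]1=[N:6][S:1][CH2:8][C@H:7]1OC`. On the path named substituted carbon at sulfur, C2-C8 and S1-C7 form: `CCC[C:2]#[N+:6][S-:1].CO[CH:7]=[CH2:8]>>CCC[C:2]1=[N:6][S:1][C@@H:7](OC)[CH2:8]1`. In both, C7-C8 drops to a single bond and C2-N6 drops from a triple to a double bond. In `CCCC1=NSC[C@H]1OC` the methoxy-bearing carbon is bonded to the ring carbon that holds the chain; in `CCCC1=NS[C@@H](OC)C1` it is bonded to sulfur.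

What would one expect from these structures? The forecaster reasoned that the methoxy group would push electron density onto C8. It reasoned that C2 would be the acceptor end of the dipole and would reach for C8. The forecaster expected that the positive charge developing on C7 would be stabilised by the adjacent oxygen. S1 should then close onto C7 as the softer end. On the other path C2 would have to join the less nucleophilic C7, and the developing charge would sit on C8 with nothing to stabilise it. The forecaster expected that the substituted carbon at sulfur path would have the lower barrier. The forecaster guessed a size for the gap as well.

As for the energies, energies are given in electronic energy at ωB97M-V/def2-TZVP//B3LYP-D3(BJ)/def2-SVP in the gas phase, unless something else is named, and a barrier is counted from the separated molecules. The blind forecast that the substituted carbon at sulfur path would have the lower barrier holds: the barrier in electronic energy above the separated molecules at ωB97M-V/def2-TZVP//B3LYP-D3(BJ)/def2-SVP in the gas phase on the substituted carbon at carbon path, 13.1 kcal/mol, is higher than that on the substituted carbon at sulfur path, 8.8 kcal/mol. On the size of the gap, the blind forecast of 3.0 kcal/mol for the gap by which the substituted carbon at sulfur path would lie below the other, both barriers taken in electronic energy above the separated molecules at ωB97M-V/def2-TZVP//B3LYP-D3(BJ)/def2-SVP in the gas phase, came out 1.3 kcal/mol too small, which counts as a hit.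

What does this mean for the two paths? In the calculation, the substituted carbon at sulfur path is favoured over the substituted carbon at carbon path, of the paths computed, and the barrier in electronic energy above the separated molecules at ωB97M-V/def2-TZVP//B3LYP-D3(BJ)/def2-SVP in the gas phase of the substituted carbon at carbon path lies 4.3 kcal/mol above that of the substituted carbon at sulfur path. The functional used for the geometries has its own pair of barriers: the barrier in electronic energy above the separated molecules at B3LYP-D3(BJ)/def2-SVP in the gas phase on the substituted carbon at sulfur path, 3.2 kcal/mol, is lower than that on the substituted carbon at carbon path, 7.9 kcal/mol. For the two products, the reaction energy in electronic energy between the separate, relaxed molecules of the two sides at ωB97M-V/def2-TZVP//B3LYP-D3(BJ)/def2-SVP in the gas phase on the substituted carbon at carbon path, -45.4 kcal/mol, is higher than that on the substituted carbon at sulfur path, -49.1 kcal/mol.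

How far have the new bonds come at each transition state? In what follows, bond orders are Wiberg bond orders in the IAO basis and charges are IAO charges, at B3LYP-D3(BJ)/def2-SVP. The transition state is early in both paths. C2-C8 has covered 31% of the way to its product bond order at the transition state of the substituted carbon at sulfur path, and S1-C7 has covered 19% of the way to its product bond order. On the other path, C2-C7 has covered 35% of the way to its product bond order at the transition state of the substituted carbon at carbon path, and S1-C8 has covered 31% of the way to its product bond order.

How is charge spread over the reacting atoms? The optimised saddle point of the substituted carbon at sulfur path carries a charge of 0.13 e on C2 at the transition state of the substituted carbon at sulfur path, a charge of -0.37 e on C8 and a charge of 0.10 e on C7. The saddle point of the substituted carbon at carbon path carries a charge of 0.11 e on C2 at the transition state of the substituted carbon at carbon path, a charge of -0.34 e on C8 and a charge of 0.03 e on C7. Then the sulfur end: the charge on S1 at the transition state of the substituted carbon at carbon path, 0.00 e, is more positive than that at the transition state of the substituted carbon at sulfur path, -0.12 e.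

Does the charge on S1 at the transition state go along with the barrier here?

In this pair the lower barrier in electronic energy above the separated molecules at ωB97M-V/def2-TZVP//B3LYP-D3(BJ)/def2-SVP in the gas phase goes with the more negative charge on S1 at the transition state.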